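At the reactant end of the path I have two separate partners, and I read them the way I read any pair of reagents: what is joined to what, and which atoms have to meet. The scheme is `O=C[C:6]#[N+:1][S-:3].C=CC(=O)[CH:8]=[CH2:9]>>C=CC(=O)[C@@H:8]1[S:3][N:1]=[C:6](C=O)[CH2:9]1`. The step drawn here, read from left to right, is a 1,3-dipolar cycloaddition of a nitrile sulfide to an alkene.

The partner on the left, `O=C[C:6]#[N+:1][S-:3]`, is a short chain: an aldehyde group on C6, C6 tied to N1 by a triple bond, and N1 tied to S3. N1 carries the formal plus charge and S3 the formal minus charge. The partner on the right, `C=CC(=O)[CH:8]=[CH2:9]`, is a ketone with a vinyl group on each side of the carbonyl. One of those vinyl groups, the one made of C8 and C9, takes part in the reaction; the other stays as drawn, and so does the carbonyl.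

Reading across the arrow, two bonds form: C6-C9 and S3-C8. C9-C8 drops to a single bond. C6-N1, drawn triple on the left, is drawn double on the right. The product as drawn holds a five-membered ring. S3 and N1 stand next to each other in it, C6 keeps the aldehyde group, C9 becomes a methylene group between C6 and C8, and C8 carries the ketone with its remaining vinyl group. The drawing gives the bonds and leaves the energies to the calculation.

To compare bonds along the way, by bond order is meant the Wiberg bond order in the IAO basis, by charge the IAO charge. For the energies, energies are given in electronic energy at B3LYP-D3(BJ)/def2-SVP in the gas phase, unless something else is named, and a barrier is counted from the complex of the two partners.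

Look at the distances C6-C9 and S3-C8. In the calculation, at 2% of the stretch of the path in which the bonds change the electronic energy at B3LYP-D3(BJ)/def2-SVP in the gas phase is 4.0 kcal/mol above the complex of the two partners, with C6-C9 at 2.61 Å (bond order 0.07), S3-C8 at 3.17 Å (0.05).

Where along the path, counted by the changes in C6-C9 and S3-C8, does the transition state lie? The transition state lies at 21% of the stretch of the path in which the bonds change. Judged by how far the bond changes have come, the transition state is early.

And how high is the barrier to making C6-C9 and S3-C8? The calculation finds a barrier in electronic energy above the complex of the two partners at B3LYP-D3(BJ)/def2-SVP in the gas phase that comes to 5.5 kcal/mol, and right beside it stands a barrier in electronic energy above the complex of the two partners at ωB97M-V/def2-TZVP//B3LYP-D3(BJ)/def2-SVP in the gas phase that comes to 8.9 kcal/mol.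

Do C6-C9 and S3-C8 change together, or one after the other? Along the path S3-C8 lags behind C6-C9. C6-C9 reaches half of its change at 37% of the stretch of the path in which the bonds change, and S3-C8 reaches half of its change at 54% of that stretch. Along the path the bonds change in one stage.

Now read C6-C9 and S3-C8 at a second point. On the computed path, at 74% of the stretch of the path in which the bonds change the electronic energy at B3LYP-D3(BJ)/def2-SVP in the gas phase is 20.9 kcal/mol below the complex of the two partners, with C6-C9 at 1.54 Å (bond order 0.93), S3-C8 at 2.48 Å (0.63).

At 74% of that stretch the path is not yet at its end: the energy there lies 20.3 kcal/mol above the minimum at the product end of the path. The calculation gives a -41.2 kcal/mol reaction energy in electronic energy between the minima at the two ends of the path at B3LYP-D3(BJ)/def2-SVP in the gas phase. For steps of this kind the more reliable ωB97M-V/def2-TZVP puts the reaction energy about 10 kcal/mol lower than B3LYP-D3(BJ)/def2-SVP does, which would make it about -51 kcal/mol for this step.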